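`C[C:2](C)=[O+:1][O-:9].CC(=O)OCC[SH:6]`

Two bonds have to be made, C2-S6 and O9-H6, and one has to be broken, S6-H6, in the reaction `C[C:2](C)=[O+:1][O-:9].CC(=O)OCC[SH:6]>>CC(=O)OCC[S:6][C:2](C)(C)[O:1][OH:9]`. The step drawn here, read from left to right, is an addition of the S-H bond of a single thiol molecule across a carbonyl oxide, computed in the gas phase. In the carbonyl oxide `C[C:2](C)=[O+:1][O-:9]`, C2 carries two methyl groups and a double bond to O1; O1 bears the formal positive charge and is bonded to O9, which bears the formal negative charge. The thiol `CC(=O)OCC[SH:6]` is an acetate ester: an ethylene chain joins the ester oxygen to S6, and S6 carries H6. The product `CC(=O)OCC[S:6][C:2](C)(C)[O:1][OH:9]` is a single molecule. H6 passes from S6 to O9. C2-S6 joins the two reactants, and C2-O1 drops to a single bond. On the product side, C2 carries four single bonds: to the two methyl groups, to S6 and to O1. S6 links C2 to the ethylene chain of the ester as a thioether sulfur. The hydroperoxy group of the product consists of O1, O9 and H6, and it is attached to C2 through O1. Neither O1 nor O9 bears a formal charge on the product side. Reaction energies are differences between the separate, relaxed molecules of the two sides; both levels are run on one set of geometries, from B3LYP-D3(BJ)/def2-SVP; the energies are electronic, in the gas phase. From B3LYP/def2-SVP to B3LYP-D3(BJ)/def2-SVP this step's reaction energy goes from -37.3 kcal/mol to -46.4 kcal/mol; that is a shift of -9.1 kcal/mol. In this class, with 92 steps counted, the median shift is -8.5 kcal/mol, with eight of ten between -9.9 kcal/mol and -7.4 kcal/mol; among those counted, this step lies inside that span. On a further step of the class, take 8.5 kcal/mol off the value at B3LYP/def2-SVP, and the result estimates that step's reaction energy at B3LYP-D3(BJ)/def2-SVP, allowing 1.4 kcal/mol, that span's farthest reach from its median; the margin is on the shift between the two levels alone, not on how accurate either level is. For this step the rule yields -37.3 kcal/mol less 8.5 kcal/mol, that is -45.8 kcal/mol; the calculation at B3LYP-D3(BJ)/def2-SVP has -46.4 kcal/mol; the two values lie 0.6 kcal/mol apart, inside the margin; taken over unchanged, the value at B3LYP/def2-SVP would lie 9.1 kcal/mol from the one at B3LYP-D3(BJ)/def2-SVP.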